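Which groups sit on the reacting atoms, and which sit next to them? You can read that straight off the drawing: `CC/[CH:4]=[CH:3]/[C:9](C)=[CH2:5].N#C[C:6]#[CH:7]>>CC[C@@H:4]1[CH:3]=[C:9](C)[CH2:5][C:6](C#N)=[CH:7]1`. The step drawn here, read from left to right, is a Diels-Alder reaction with an alkyne as the dienophile.

On the left you have two molecules. One is an open-chain conjugated diene running C4, C3, C9, C5. What sits at its two ends? C4 carries an ethyl group and one hydrogen, while C5 is a methylene end. A methyl group sits on C9, the inner diene carbon next to C5. The other molecule is the dienophile, a terminal alkyne: C6 carries the cyano group and C7 carries one hydrogen. On the right you have one molecule, a ring of six carbons with two double bonds. What is new there? Two bonds form, C5-C6 and C4-C7. And what has become of the multiple bonds of the left side? C3-C4 drops to a single bond, and C5-C9 drops to a single bond. C6-C7 drops to a double bond. C9-C3 rises to a double bond. C4 is drawn as a stereocentre in the product, and C5 as a ring methylene.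

A reaction energy is the difference between the separate, relaxed molecules of the two sides; both levels are run on one set of geometries, from B3LYP-D3(BJ)/def2-SVP; the energies are electronic, in the gas phase. From B3LYP-D3(BJ)/def2-SVP to B3LYP-D3(BJ)/def2-TZVP this step's reaction energy goes from -67.7 kcal/mol to -61.5 kcal/mol, a shift of +6.2 kcal/mol. Within the class, over 121 counted steps, shifts run from +4.9 kcal/mol to +8.3 kcal/mol in eight cases of ten, with a median of +5.7 kcal/mol; this step is among those counted and lies inside that span. Given a further step of the class, its reaction energy at B3LYP-D3(BJ)/def2-SVP plus 5.7 kcal/mol stands for the one at B3LYP-D3(BJ)/def2-TZVP, usually to within 2.6 kcal/mol (how far the span above reaches from its median); what the margin covers is the shift's spread among the counted steps, not the error of either level. On this step: -67.7 kcal/mol plus 5.7 kcal/mol gives -62.0 kcal/mol; at B3LYP-D3(BJ)/def2-TZVP the calculation gives -61.5 kcal/mol, 0.5 kcal/mol away, inside the margin.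

How often such an estimate holds was counted on some computed cases of the class; for further cases it may hold less often.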